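`C=[C-:6]/[N:2]=[N:3]/[CH:9]=[NH2+]`

Four atoms make up the ring that forms: C6, N2, N3 and C9. In the starting material `C=[C-:6]/[N:2]=[N:3]/[CH:9]=[NH2+]` they stand in an open chain. C6 is a carbon with a formal negative charge; it carries a terminal methylene group through a double bond and is joined to N2. N2 is drawn with a double bond to N3, and N3 is joined to C9. C9 bears one hydrogen and a double bond to a nitrogen with two hydrogens and a formal positive charge. So the two formal charges sit at opposite ends of the chain.

In the product `C=[C:6]1[N:2]=[N:3][CH:9]1N` the chain is closed. C9-C6 forms, and that is the only bond drawn new; nothing is drawn as breaking. The result is a four-membered ring with the methylene group still outside it on C6 and a neutral amino group on C9. Both formal charges are gone. The whole change, written out, is `C=[C-:6]/[N:2]=[N:3]/[CH:9]=[NH2+]>>C=[C:6]1[N:2]=[N:3][CH:9]1N`.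

That leaves a few things a drawing does not tell. How high is the climb to close such a ring? Where on the way does the top lie? How long is C9-C6 at the points that matter, and how much of a bond is it there? Does the closure go through in one go?

Two conventions are needed for what comes next. On the energies: energies are given in electronic energy at B3LYP-D3(BJ)/def2-SVP in the gas phase, unless something else is named, and a barrier is counted from the minimum at the reactant end of the path. On the bonds: by bond order is meant the Wiberg bond order in the IAO basis.

On the last question, the calculation finds that the path has a single stage.

Now along the path, starting on the reactant side. The thing to watch is the gap between the two chain ends, the charged carbon C6 and the carbon C9 next to the positive nitrogen. In the calculation, at 24% of the stretch of the path in which the bonds change the electronic energy at B3LYP-D3(BJ)/def2-SVP in the gas phase is 37.0 kcal/mol above the minimum at the reactant end of the path, with C9-C6 at 2.12 Å (bond order 0.25).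

Next, the top itself. Where does it lie? The computed path says that the transition state comes at 43% of the stretch of the path in which the bonds change. Its height comes out as a barrier of 41.4 kcal/mol in electronic energy above the minimum at the reactant end of the path at B3LYP-D3(BJ)/def2-SVP in the gas phase. A second energy evaluation on the same geometries yields a barrier of 39.4 kcal/mol in electronic energy above the minimum at the reactant end of the path at ωB97M-V/def2-TZVP//B3LYP-D3(BJ)/def2-SVP in the gas phase.

How far has the new bond come by then? For the closing bond, C9-C6 reaches half of its change at 45% of the stretch of the path in which the bonds change. On the position of the top, judged by how far the bond changes have come, the transition state is central.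

What remains is the product side of the path. The thing to look at there is whether the two carbons stand at a distance that a chemist reads as a bond, and what energy the molecule has at that place. Close to the product end, at 97% of the stretch of the path in which the bonds change the electronic energy at B3LYP-D3(BJ)/def2-SVP in the gas phase is 24.4 kcal/mol above the minimum at the reactant end of the path, with C9-C6 at 1.62 Å (bond order 0.90).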